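Notes to self on one fragmentation step, forecast against calculation. On seeing the structures the forecaster thought of a reverse ene-type hydrogen transfer. It reasoned that the carbon receiving the hydrogen is saturated and has to give up a sigma bond, and it expected this to make the step harder than an ordinary reaction of that type.

The structures first. The reactant is `C[CH2:2][CH2:7][CH:8](C)[C:6](O)(O)[OH:9]`, a carbon C6 with three hydroxyl groups, bonded to C8, which bears a methyl group. C8 is bonded to C7, and C7 to C2. The products are `[O:9]=[C:6](O)O`, `[CH2:7]=[CH:8]C` and `C[CH3:2]`. Between reactant and products O9-H9 breaks, C2-H9 forms, C6-C8 breaks and C7-C2 breaks. C6-O9 rises to a double bond, and C8-C7 rises to a double bond. The six reacting atoms H9, O9, C6, C8, C7 and C2 make up a ring at the saddle point.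

Now the forecaster's reasoning toward the barrier. The forecaster thought the two spectator hydroxyl groups on C6 would help the emerging carbonyl group. It expected the methyl group on C8 to ease the cleavage next to it. The forecaster judged that nothing helps the bond at the acceptor carbon or the acceptor carbon itself. It reasoned that three sigma bonds are given up at once, and it expected one new bond to hydrogen plus two developing pi bonds to be poor compensation at the saddle point. A high barrier was therefore expected.

On geometry, the forecaster pictured the hydrogen roughly in the middle of its transfer. It expected the bond to oxygen to be stretched but kept, and it expected the new bond to carbon to be the longer of the two. The forecaster thought the whole structure would lean to neither side, and it guessed a central transition state.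

Then what the calculation gives for the geometry. The saddle point shows 1.23 Å for C2-H9 and 1.49 Å for O9-H9 and 1.75 Å for C6-C8 and 2.28 Å for C7-C2 at the transition state. Within the carbon skeleton, C6-C8 at the transition state, 1.75 Å, is shorter than C7-C2, 2.28 Å.

A word on definitions before the bonding numbers: by bond order is meant the Wiberg bond order in the IAO basis, by charge the IAO charge, at B3LYP-D3(BJ)/def2-SVP on the data set's geometries. For the hydrogen, O9-H9 has made 73% of its change in bond order at the transition state, and C2-H9 has made 61% of its change in bond order. For the carbon skeleton, C7-C2 has made 68% of its change in bond order, and C6-C8 has made 30% of its change in bond order. The bond between C6 and C8 stands apart from the other three: at the transition state, O9-H9 is further along than C6-C8, and C7-C2 is further along than C6-C8 at the transition state. Over the set, the four forming and breaking bonds have made 58% of their change in bond order on average at the transition state. The calculation also gives a synchronicity of 0.84 at the transition state. The two bonds that take on pi character show a C6-O9 bond order of 1.32 at the transition state and a C8-C7 bond order of 1.25. The charges give C2 with a charge of -0.32 e and H9 with a charge of 0.23 e.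

Energies next, and the convention for them: what follows is electronic energy at B3LYP-D3/TZVP in the gas phase wherever nothing else is named, with each barrier counted from the reactant as the data set optimised it on its own. The energies are the RGD1 data set's own, at B3LYP-D3/TZVP; the set assigned the saddle point to this reaction with a trained classifier and reports no path followed from it at a DFT level; bond orders and charges are ours, at B3LYP-D3(BJ)/def2-SVP on the data set's geometries. The calculation gives a barrier of 86.5 kcal/mol in electronic energy at B3LYP-D3/TZVP in the gas phase (above the reactant as the data set optimised it on its own). For the two sides it gives a reaction energy of 22.9 kcal/mol in electronic energy at B3LYP-D3/TZVP in the gas phase (between the molecules of the two sides, each as the data set optimised it on its own). The way back has a reverse barrier in electronic energy at B3LYP-D3/TZVP in the gas phase (above the separate products, each as the data set optimised it on its own) that comes to 63.7 kcal/mol.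

Verdicts, item by item. On the barrier: the blind forecast of 62.0 kcal/mol for the barrier in electronic energy at B3LYP-D3/TZVP in the gas phase (above the reactant as the data set optimised it on its own) came out 24.5 kcal/mol too low. On the bond that forms: the blind forecast of 1.45 Å for C2-H9 at the transition state came out 0.22 Å too long. On the bond to oxygen: the forecast of 1.20 Å for O9-H9 came out 0.29 Å too short. On the position of the saddle point: the blind forecast that the transition state would be central holds: the transition state is central.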